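Only the structures, the bonds that change, the level, the medium and what was asked lay before the forecaster; no number of the calculation did. The reaction as drawn is `CC(C)(C)O[C@:6](Oc1ccccc1)([N@@H+:3]1[C@H](CO)[C@@H](O)[C@H](O)[C@H]1CSc1ccc(C#N)cc1)[O-:2].c1c[nH:7][c:4](=[O:11])cc1>>c1cc(ccc1SC[C@H]1[N:3]([C@@:6](OC(C)(C)C)([OH:2])Oc2ccccc2)[C@@H]([C@H]([C@@H]1O)O)CO)C#N.c1cc[c:4]([n:7]c1)[OH:11]`. The change drawn is a proton relay via 2-pyridone which converts a zwitterionic tetrahedral adduct into the neutral form. In the substrate C6 carries the tert-butoxy group, the phenoxy group, the negatively charged O2 and the positively charged N3, and N3 bears H3. In the pyridone N7 bears H7, and C4 carries O11. Two bonds form, O2-H7 and H3-O11, and two break, N3-H3 and N7-H7.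

The forecaster judged the charge separation in the substrate to be very costly. It reasoned that the alkoxide O2 was a strong base and that the ammonium N3 was unusually acidic because N3 sat on a carbon bearing three electronegative oxygens. Removing the charge separation should release a great deal of energy, even after paying the tautomerisation cost of the pyridone. The forecaster pictured a cyclic arrangement of the two partners, tightly bound in the reactant, with both protons held in place for the shuttle. The forecaster concluded that the energy released and the tight binding should govern the barrier, and it assumed that the free-energy correction would not change that barrier much since no change of molecularity would occur. The transfer should be asynchronous. The forecaster reasoned that O2 should pull H7 off N7 first, since the alkoxide would be the strongest base present. That should leave O11 very basic towards H3. The forecaster reasoned that a strongly favourable step should give a transition state early with respect to H3, with H3 nearer N3 than O11. The forecaster expected a stretched N3-H3 bond and a forming H3-O11 contact, and it guessed a length for each.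

A neural network potential named OrbMol v2 supplied both geometries and energies. Throughout, barriers start from the minimum on the reactant side, as gas-phase free energy (298 K, 1 atm, Grimme's treatment of low modes); in that minimum the molecules lie together as one complex. The step as drawn has a -1.5 kcal/mol reaction energy from the first minimum to the last, with the products together as one complex. At this level, and from complex to complex, the step releases less energy than the forecaster expected. The calculation arrives at a 2.0 kcal/mol barrier, and the blind forecast of 3.0 kcal/mol for the barrier proved 1.0 kcal/mol too high. A single arrangement and conformer of the partners was followed, and a lower one is not ruled out.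

The geometry comes next. The Wiberg bond orders stem from GFN2-xTB. The proton H7 is bound to N7 in the pyridone, with N7-H7 of length 1.05 Å at the reactant end, and to O2 in the product, with O2-H7 measuring 1.00 Å at the product end of the path. Between these two pictures lie an N7-H7 distance of 1.36 Å at the saddle and an O2-H7 distance of 1.15 Å at the saddle point. The corresponding bond orders are an N7-H7 bond order of 0.36 and an O2-H7 bond order of 0.51. The two carbon-oxygen bonds of the relay show a C6-O2 bond order of 1.13 and an O11-C4 bond order of 1.38. Around H3 the values are an N3-H3 bond order of 0.65 and an H3-O11 bond order of 0.23.

The lengths around H3 remain. On the N3 side, the optimised structures have N3-H3 measuring 1.05 Å at the start of the path and an N3-H3 distance of 1.12 Å at the saddle. The guess of 1.17 Å for N3-H3 turned out 0.05 Å too long. On the O11 side, the computation gives H3-O11 measuring 1.00 Å at the path's end and an H3-O11 distance of 1.44 Å at the saddle. The guess of 1.38 Å for H3-O11 lay 0.06 Å too short. The potential approximates ωB97M-V in def2-TZVPD. The energy of the saddle point was lowered by three tenths of a kcal/mol, to agree with DFT on related steps.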